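At the reactant end of the path the drawn structures are those of two molecules. One is `Cl[C:5]#[N+:3][N-:4]c1ccccc1`: C5 carries a chlorine atom and is triply bonded to N3, which bears a formal positive charge, and N3 is joined to N4, which bears a formal negative charge and a phenyl ring. The other is `Fc1c(F)c(F)c([C:8]#[CH:6])c(F)c1F`: C6 and C8 are joined by a triple bond, C6 carries a hydrogen atom, and C8 carries a phenyl ring with five fluorine atoms. The whole step as drawn reads `Cl[C:5]#[N+:3][N-:4]c1ccccc1.Fc1c(F)c(F)c([C:8]#[CH:6])c(F)c1F>>Fc1c(F)c(F)c(-[c:8]2[n:4](-c3ccccc3)[n:3][c:5](Cl)[cH:6]2)c(F)c1F`.

The step drawn here, read from left to right, is a 1,3-dipolar cycloaddition of a nitrile imine to an alkyne.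

Two bonds form, C5-C6 and N4-C8. They join the ends of the two partners: C5 and N4 on one side, C6 and C8 on the other. The product holds a five-membered ring of C8, N4, N3, C5 and C6, with the chlorine atom still on C5, the phenyl ring still on N4, and the fluorinated ring on C8. C6 keeps its hydrogen atom. Of the atoms in the ring, N3 gains no new bond as drawn. No bond breaks as drawn. What the drawing leaves open concerns the energy and the course of the path.

Unless something else is named, an energy here is an electronic energy at B3LYP-D3(BJ)/def2-SVP in the gas phase, and a barrier is counted from the complex of the two partners. By bond order is meant the Wiberg bond order in the IAO basis, by charge the IAO charge.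

How high is the barrier? The calculation finds a barrier of 5.9 kcal/mol in electronic energy above the complex of the two partners at B3LYP-D3(BJ)/def2-SVP in the gas phase. Beside it stands a barrier of 10.0 kcal/mol in electronic energy above the complex of the two partners at ωB97M-V/def2-TZVP//B3LYP-D3(BJ)/def2-SVP in the gas phase.

Where does the transition state lie on the way from one end of the path to the other? 13% of the stretch of the path in which the bonds change lies before the transition state. Judged by how far the bond changes have come at the transition state, 12% on average (under 40% early, over 60% late), the transition state is early; the per cent of the stretch says where it lies on the way, which is another measure.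

Look at C5-C6 and N4-C8: once 24% of the stretch of the path in which the bonds change lies behind, the electronic energy at B3LYP-D3(BJ)/def2-SVP in the gas phase has come to 3.9 kcal/mol above the complex of the two partners; C5-C6 measures 2.05 Å (bond order 0.44), N4-C8 measures 2.76 Å (0.16).

Do the two new bonds change together, or one after the other? Along the path C5-C6 changes before N4-C8. C5-C6 has made half of its change by 33% of the stretch of the path in which the bonds change, and N4-C8 has made half of its change by 69% of that stretch. The path runs in two stages through a single transition state, with no minimum between them.

Again the eye goes to C5-C6 and N4-C8: once 97% of the stretch of the path in which the bonds change lies behind, the electronic energy at B3LYP-D3(BJ)/def2-SVP in the gas phase has come to 79.4 kcal/mol below the complex of the two partners; C5-C6 measures 1.44 Å (bond order 1.23), N4-C8 measures 1.46 Å (1.13).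

The point at 97% of that stretch is not the path's end: its energy stands 21.5 kcal/mol above the minimum at the product end of the path. The calculation assigns the step a -100.9 kcal/mol reaction energy in electronic energy between the minima at the two ends of the path at B3LYP-D3(BJ)/def2-SVP in the gas phase.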